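As a bench chemist, I start with the drawing: `c1(OC)c(C/C=C(\Cc2[c:9]c(cc(O)c2)OC[CH:3]=[CH2:4])Cl)cc(OC)c(c1)Cl>>O(c1c(cc(OC)c(C/C=C(\Cc2[c:9]3[CH2:4][CH:3]COc3cc(O)c2)Cl)c1)Cl)C`. C9 is the ring carbon with the open valence. One of its ring neighbours carries the allyloxy chain. The other carries a methylene group, and that methylene group is joined to the chlorine-bearing carbon of the alkene in the long side chain. A hydroxyl group stands para to C9 on the same ring. Along the allyloxy chain, the oxygen is joined to a methylene group, that group to C3, and C3 is double-bonded to the terminal carbon C4.

Now compare the two sides. In the product, C4-C9 forms and C4-C3 becomes a single bond, while the open valence now sits on C3. Nothing is drawn as breaking. The new ring runs through C9, C4, C3, the methylene group, the oxygen and the ring carbon bearing that oxygen.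

This is a six-membered ring closure by an aryl radical onto an allyl group.

How close are C4 and C9 at the transition state, and how much has the double bond stretched there? The optimised structure shows C4-C9 of length 2.34 Å in the transition state and a C4-C3 distance of 1.35 Å in the transition structure. For comparison, the structures on either side have a C4-C3 length of 1.32 Å at the start of the path and a C4-C3 distance of 1.48 Å in the path's last minimum, with C4-C9 of length 1.51 Å in the path's last minimum.

How high is the climb, and where does the step finish? For the energies, counting starts at the minimum on the reactant side, in gas-phase electronic energy. OrbMol v2 (a neural network potential) supplied both geometries and energies. The calculation gives this step a barrier of 5.5 kcal/mol, and the balance of the step is a reaction energy of -39.2 kcal/mol between the two end minima. One starting conformer underlies the barrier. The potential was trained to match ωB97M-V in def2-TZVPD.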